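`CN(C)[C@H]1[C@H](C=O)[C@@H:8]2[C:7](=O)[O:9][C@H:5]1[CH:6]=[CH:4]2`

Start with what sits on the reacting atoms. C5 carries the ring oxygen O9 and stands next to the ring carbon with the dimethylamino group. C8 carries the lactone carbonyl carbon C7 and stands next to the ring carbon with the formyl group. C6 is bonded to C5, C4 is bonded to C8, and C4-C6 is the double bond between them. So the lactone bridge of C7 and O9 joins C8 to C5 across the carbon ring.

Here is the reaction as drawn: `CN(C)[C@H]1[C@H](C=O)[C@@H:8]2[C:7](=O)[O:9][C@H:5]1[CH:6]=[CH:4]2>>O=[C:7]=[O:9].CN(C)[C@H]1[C@H](C=O)[CH:8]=[CH:4][CH:6]=[CH:5]1`.

As drawn, from left to right, this step is a retro-Diels-Alder loss of carbon dioxide from the bicyclic adduct of a 2-pyrone and an alkene.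

You can read the changes off the two sides. C8-C7 and C5-O9 break, and C7 leaves with O9 as carbon dioxide. C8-C4, C6-C5 and C7-O9 rise to double bonds, while C4-C6 drops to a single bond.

What would you expect from the structures alone? The forecaster reasoned that the polar carbon-oxygen bond C5-O9 would stretch well ahead of the carbon-carbon bond C8-C7. It thought that the dimethylamino group near C5 would stabilize positive character developing at C5. Negative character should sit comfortably on the two oxygens of the departing fragment. The forecaster concluded that C8-C7 would break mainly past the transition state. It expected one transition state and then a distinct phase of carbon-carbon cleavage, a path in two stages. A strongly downhill step should give a transition state resembling the reactant. Yet the forecaster reasoned that C5-O9 would be largely broken at the saddle point, and it judged the position central. The forecaster also reasoned that the incipient pi system would only partly pay for cleaving the ester carbon-oxygen bond, and it judged the barrier from that.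

Now walk the path with me, and first fix the conventions: unless something else is named, an energy here is an electronic energy at B3LYP-D3(BJ)/def2-SVP in the gas phase and a barrier is counted from the minimum at the reactant end of the path. The charges are IAO charges and the bond orders are of Wiberg's kind, in the IAO basis.

Keep your eye on C8-C7 and C5-O9. Once 50% of the stretch of the path in which the bonds change lies behind, the electronic energy at B3LYP-D3(BJ)/def2-SVP in the gas phase has come to 29.9 kcal/mol above the minimum at the reactant end of the path; C8-C7 measures 1.75 Å (bond order 0.63), C5-O9 measures 2.20 Å (0.27).

Where does the transition state lie? The transition state lies at 51% of the stretch of the path in which the bonds change. The blind forecast that the transition state would be central holds: early or late is judged here by the bond orders: on average the two breaking bonds have come 53% of their way at the transition state (early under 40%, late over 60%), which makes it central; the place on the way, in per cent of the stretch, is a second measure.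

How high is the climb? The calculation gives a 37.2 kcal/mol barrier in electronic energy above the minimum at the reactant end of the path at ωB97M-V/def2-TZVP//B3LYP-D3(BJ)/def2-SVP in the gas phase. On the path itself the climb comes out as a 30.1 kcal/mol barrier in electronic energy above the minimum at the reactant end of the path at B3LYP-D3(BJ)/def2-SVP in the gas phase. The blind forecast of 30.0 kcal/mol for the barrier in electronic energy above the minimum at the reactant end of the path at B3LYP-D3(BJ)/def2-SVP in the gas phase proved 0.1 kcal/mol too low, which counts as a hit.

Do the two bonds go one after the other? The blind forecast that C5-O9 would change before C8-C7 along the path holds: along the path C5-O9 changes before C8-C7. The forecast that the path would run in two stages does not hold: along the path the bonds change in one stage.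

Look once more at C8-C7 and C5-O9. Once 76% of the stretch of the path in which the bonds change lies behind, the electronic energy at B3LYP-D3(BJ)/def2-SVP in the gas phase has come to 22.1 kcal/mol above the minimum at the reactant end of the path; C8-C7 measures 2.08 Å (bond order 0.25), C5-O9 measures 2.37 Å (0.07). At 76% of that stretch the path is not yet at its end: the energy there lies 32.2 kcal/mol above the minimum at the product end of the path. The whole step comes out with a -10.1 kcal/mol reaction energy in electronic energy between the minima at the two ends of the path at B3LYP-D3(BJ)/def2-SVP in the gas phase.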